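`CC(C)C[CH2:7][C:5][N:9](C)C`

C5, the carbene carbon, bears no hydrogen; it carries a dimethylamino group through N9 and is joined to C7. C7 holds H7, a second hydrogen and an isobutyl group. The step is drawn as `CC(C)C[CH2:7][C:5][N:9](C)C>>CC(C)C/[CH:7]=[CH:5]/[N:9](C)C`. In it, H7-C5 forms, H7-C7 breaks, and C7-C5 rises to a double bond. As drawn, from left to right, this step is a 1,2-shift of hydrogen in a singlet carbene.

How high is the barrier of this step, and can a single number state it? The saddle point stays the same throughout, yet its height can be quoted in several ways. The place to begin is the bare electronic energy.

What follows is electronic energy at ωB97M-V/def2-TZVP on geometries from B3LYP-D3(BJ)/def2-SVP in the gas phase, with each barrier counted from the reactant at its lowest located minimum, wherever nothing else is named. The climb from the reactant appears in the calculation as a barrier of 30.0 kcal/mol at ωB97M-V/def2-TZVP//B3LYP-D3(BJ)/def2-SVP in the gas phase, in electronic energy, above the reactant at its lowest located minimum.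

What becomes of this barrier when the vibrations enter? With zero-point energy included, the step has a barrier of 27.2 kcal/mol at ωB97M-V/def2-TZVP//B3LYP-D3(BJ)/def2-SVP in the gas phase, in electronic energy with zero-point energy, above the reactant at its lowest located minimum. Enthalpy comes next, with a barrier of 27.1 kcal/mol at ωB97M-V/def2-TZVP//B3LYP-D3(BJ)/def2-SVP in the gas phase, in enthalpy, above the reactant at its lowest located minimum. The free energy then gives a barrier of 28.1 kcal/mol at ωB97M-V/def2-TZVP//B3LYP-D3(BJ)/def2-SVP in the gas phase, in free energy (harmonic, 1 atm), above the reactant at its lowest located minimum.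

And the soft vibrations? The treatment of low modes after Grimme gives each vibration an entropy between that of a harmonic oscillator and that of a free rotor, the softer the vibration the closer to the rotor, while zero-point energy and enthalpy stay harmonic. With this treatment, the step has a barrier of 27.5 kcal/mol at ωB97M-V/def2-TZVP//B3LYP-D3(BJ)/def2-SVP in the gas phase, in free energy (low modes after Grimme, 1 atm), above the reactant at its lowest located minimum.

What does the standard state do to these free energies? After the change of standard state, the harmonic treatment gives a barrier of 28.1 kcal/mol at ωB97M-V/def2-TZVP//B3LYP-D3(BJ)/def2-SVP in the gas phase, in free energy (harmonic, 1 M), above the reactant at its lowest located minimum. The treatment of low modes gives a barrier of 27.5 kcal/mol at ωB97M-V/def2-TZVP//B3LYP-D3(BJ)/def2-SVP in the gas phase, in free energy (low modes after Grimme, 1 M), above the reactant at its lowest located minimum.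

Next comes the level of theory, with the geometries held fixed. What does each level give for the same structures? On the geometries optimised at B3LYP-D3(BJ)/def2-SVP, the saddle point's and those of the minima on both sides, the barrier in electronic energy above the reactant at its lowest located minimum in the gas phase comes to 28.2 kcal/mol at B3LYP-D3(BJ)/def2-SVP, 30.6 kcal/mol at B3LYP/6-31G(d), 29.9 kcal/mol at B3LYP-D3(BJ)/def2-TZVP, 30.5 kcal/mol at M06-2X/6-31G(d) and 30.0 kcal/mol at ωB97M-V/def2-TZVP.

How does each of these stand against the level that supplied the geometries? Taking that level as the reference, going from B3LYP-D3(BJ)/def2-SVP to B3LYP-D3(BJ)/def2-TZVP//B3LYP-D3(BJ)/def2-SVP, in electronic energy in the gas phase, raises the barrier, counted from the reactant at its lowest located minimum, by 1.7 kcal/mol. Likewise, going from B3LYP-D3(BJ)/def2-SVP to B3LYP/6-31G(d)//B3LYP-D3(BJ)/def2-SVP, in electronic energy in the gas phase, raises the barrier, counted from the reactant at its lowest located minimum, by 2.4 kcal/mol. In the same way, going from B3LYP-D3(BJ)/def2-SVP to M06-2X/6-31G(d)//B3LYP-D3(BJ)/def2-SVP, in electronic energy in the gas phase, raises the barrier, counted from the reactant at its lowest located minimum, by 2.3 kcal/mol.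

Where does the step lead? It ends at `CC(C)C/[CH:7]=[CH:5]/[N:9](C)C`, with C5 now holding the former H7 and the double bond to C7 in place.

The step has a -36.1 kcal/mol reaction energy at B3LYP-D3(BJ)/def2-SVP in the gas phase, in electronic energy, between the minima at the two ends of the path.

The calculation finds a -32.7 kcal/mol reaction energy at ωB97M-V/def2-TZVP//B3LYP-D3(BJ)/def2-SVP in the gas phase, in electronic energy, between the minima at the two ends of the path.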